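`C1[C@H](CC[C@H](NC(=O)/[CH:4]=[CH:1]/c2ccc(Cl)cc2)C1)O.[CH:9]1=[CH:5][CH:2]=[CH:3]C1.FC(c1cc(cc(C(F)(F)F)c1)NC(=S)NC1CCCCC1)(F)F`

A: The alkene of the substrate carries the chlorophenyl ring on C1 and the amide carbonyl on C4: `C1[C@H](CC[C@H](NC(=O)/[CH:4]=[CH:1]/c2ccc(Cl)cc2)C1)O.[CH:9]1=[CH:5][CH:2]=[CH:3]C1.FC(c1cc(cc(C(F)(F)F)c1)NC(=S)NC1CCCCC1)(F)F>>[C@H:3]12[C@H:1]([C@H:4](C(=O)N[C@H]3CC[C@@H](CC3)O)[C@@H:9]([CH:5]=[CH:2]2)C1)c1ccc(Cl)cc1.FC(F)(F)c1cc(cc(c1)NC(NC1CCCCC1)=S)C(F)(F)F`. This is a Diels-Alder reaction of an unsaturated carbonyl compound with a thiourea beside it. The methylene group of the cyclopentadiene joins C3 and C9. The aryl cyclohexyl thiourea is drawn the same on both sides, and its aryl ring carries two trifluoromethyl groups.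

B: Which bonds have to change?

A: C1-C3 forms and C4-C9 forms. C4-C1, C3-C2 and C5-C9 each drop to a single bond, and C2-C5 becomes double.

B: What would one expect from the structures?

A: The forecaster saw the structures, the bonds that change, the method and what was asked, and no number. The forecaster judged the amide a weak activating group because its nitrogen donates into the carbonyl. The forecaster thought the aryl group on C1 would give up some conjugation at the transition state. The forecaster reasoned that thiourea binding at the carbonyl oxygen should recover part of this cost. The forecaster inferred one figure for the barrier from these effects.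

B: And the two new bonds?

A: The forecaster reasoned that the carbonyl would polarize the alkene and make C1 the electrophilic end. It reasoned that charge on C4 should flow into the bound carbonyl. The forecaster concluded that C1-C3 should be the shorter bond at the saddle point. The chlorophenyl group was thought to resist this, so C4-C9 was expected to be only moderately longer.

B: How long are they at the saddle point?

A: The optimised structure has 2.17 Å for C1-C3 and 2.24 Å for C4-C9 at the saddle. Beside those stand C1-C3 measuring 1.57 Å at the product end of the path and C4-C9 measuring 1.57 Å in the path's last minimum. The blind forecast of 2.12 Å for C1-C3 in the transition structure proved 0.05 Å too short. At the second new bond, the forecast of 2.42 Å for C4-C9 ended up 0.18 Å too long.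

B: What do the bond orders show?

A: Bond orders are Wiberg values, computed with GFN2-xTB. The saddle point has a C1-C3 bond order of 0.33 in the transition structure and a C4-C9 bond order of 0.30. Between the alkene carbons the computation finds a C4-C1 bond order of 1.42. Around the diene stand a C3-C2 bond order of 1.45, a C2-C5 bond order of 1.40 and a C5-C9 bond order of 1.47.

B: What is the barrier, and what does the step release?

A: Both geometries and energies were produced by OrbMol v2, which is a neural network potential. The potential was built to copy ωB97M-V/def2-TZVPD. A small network taught on similar steps at the potential's target DFT level corrected geometries and energies alike. Gas-phase electronic energy is meant, counted from the path's first minimum; in that minimum the molecules form one complex. The calculation returns a barrier of 17.1 kcal/mol. The blind forecast of 19.0 kcal/mol for the barrier lay 1.9 kcal/mol too high. The step as a whole carries a reaction energy of -24.4 kcal/mol, between the minima at either end, where the products lie together as one complex. A single arrangement and conformer of the partners was followed, and a lower one is not ruled out. The drawing leaves out a hydrogen bond from a hydrogen on nitrogen of the aryl cyclohexyl thiourea to a carbonyl oxygen, present at all three points. A hydrogen bond that is not drawn joins another hydrogen on nitrogen of the aryl cyclohexyl thiourea to a carbonyl oxygen at the start and at the end. The carbonyl group on the alkene lies away from the diene (exo), and the other approach is not told here.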